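Look at the groups around the reacting atoms, which you can read straight off the reaction as drawn: `CCOC(=O)[C:7]([CH:3]=[CH2:2])=[N+:8]=[N-:1]>>CCOC(=O)[C:7]1=[CH:3][CH2:2][N:1]=[N:8]1`. As drawn, from left to right, this step is a 1,5-electrocyclisation of a vinyldiazo compound to a 3H-pyrazole. What sits on C7 in the reactant? You find three partners there: the ethyl ester group through its carbonyl carbon, the vinyl group through C3, and the diazo group through N8. The vinyl group ends in C2, a methylene end, and C3 carries one hydrogen. The diazo group is a chain of two nitrogens, with the formal plus charge on N8 and the formal minus charge on N1, the atom at its end. Now the other side: what do you have there? You have a molecule with no formal charges and a five-membered ring. Its ring atoms, in order, are C7, C3, C2, N1 and N8, with the ester group on C7. Which bond is new? C2-N1 forms, joining the methylene end of the vinyl group to the end of the diazo group. And which bonds are gone? No bond breaks as drawn. C2-C3 and C7-N8 each drop to a single bond, and C3-C7 rises to a double bond. Both levels are run on one set of geometries, from B3LYP-D3(BJ)/def2-SVP; reaction energies are differences between the reactant and the product, each at its lowest located minimum; all energies are electronic energies in the gas phase. This step's reaction energy is -2.8 kcal/mol at M06-2X/def2-TZVP and -6.7 kcal/mol at ωB97M-V/def2-TZVP: a shift of -3.9 kcal/mol. Among the 97 steps counted for this class, the shift has its median at -3.8 kcal/mol; -4.5 kcal/mol to -3.5 kcal/mol holds eight of ten; among those counted, this step lies inside that span. For a further step in this class, its reaction energy at M06-2X/def2-TZVP less 3.8 kcal/mol stands for the one at ωB97M-V/def2-TZVP, usually to within 0.7 kcal/mol, that span's farthest reach from its median; such a margin covers the move from one level to the other and says nothing of the error left at the second. This step by the rule: -2.8 kcal/mol less 3.8 kcal/mol comes to -6.6 kcal/mol, against -6.7 kcal/mol at ωB97M-V/def2-TZVP; 0.1 kcal/mol apart, inside the margin.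

How often such an estimate holds was counted on some computed cases of the class; for further cases it may hold less often.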